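How high is the barrier of the step below, and what does each level of theory give for it on one set of geometries?

Read off the drawn reaction, `C[C@:2]1(c2ccncc2)[CH2:8][O:4][C:9]1=O>>C[C:2](c1ccncc1)=[C:9]=O.[CH2:8]=[O:4]`, the reactant has a four-membered ring of C2, C8, O4 and C9. C2 is a quaternary carbon: it bears a methyl group and a pyridine ring, attached through the ring carbon opposite the nitrogen, and its two ring bonds go to C8 and C9. C8 is a methylene group between C2 and the ring oxygen O4. C9 is the carbonyl carbon, bonded to O4 and C2. The step drawn here, read from left to right, is a [2+2] cycloreversion of a beta-lactone to a ketene and a carbonyl compound. Two bonds break, C2-C8 and O4-C9. C2-C9 rises to a double bond, and C8-O4 rises to a double bond. The ketene keeps the methyl group and the pyridine ring on C2, while C8 and O4 leave as formaldehyde.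

The saddle point and the minima on both sides were optimised at B3LYP-D3(BJ)/def2-SVP in the gas phase. Every other level here is a single point on those geometries. What does it cost to reach the saddle point, and what does each single point give for that cost? How do the separated products stand against the lactone?

Barriers are counted from the reactant at its lowest located minimum; unless something else is named they are given in electronic energy, in the gas phase, at B3LYP-D3(BJ)/def2-SVP. The step carries a 57.0 kcal/mol barrier in electronic energy above the reactant at its lowest located minimum at B3LYP-D3(BJ)/def2-SVP in the gas phase. The first single point brings a 57.6 kcal/mol barrier in electronic energy above the reactant at its lowest located minimum at B3LYP/def2-SVP//B3LYP-D3(BJ)/def2-SVP in the gas phase. The second has a 63.3 kcal/mol barrier in electronic energy above the reactant at its lowest located minimum at PBE0-D3(BJ)/def2-SVP//B3LYP-D3(BJ)/def2-SVP in the gas phase. Then comes a 61.4 kcal/mol barrier in electronic energy above the reactant at its lowest located minimum at PBE0-D3(BJ)/def2-TZVP//B3LYP-D3(BJ)/def2-SVP in the gas phase. The fifth number in the series is a 64.2 kcal/mol barrier in electronic energy above the reactant at its lowest located minimum at ωB97M-V/def2-TZVP//B3LYP-D3(BJ)/def2-SVP in the gas phase. The series closes with a 65.1 kcal/mol barrier in electronic energy above the reactant at its lowest located minimum at ωB97X-D/6-311+G(d,p)//B3LYP-D3(BJ)/def2-SVP in the gas phase.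

Now the two sides of the step, with the ketene and formaldehyde apart from each other. The calculation finds a 33.9 kcal/mol reaction energy in electronic energy between the separate, relaxed molecules of the two sides at B3LYP-D3(BJ)/def2-SVP in the gas phase, and next to it a 29.2 kcal/mol reaction energy in electronic energy between the separate, relaxed molecules of the two sides at B3LYP/def2-SVP//B3LYP-D3(BJ)/def2-SVP in the gas phase. The next pair of entries is a 42.3 kcal/mol reaction energy in electronic energy between the separate, relaxed molecules of the two sides at PBE0-D3(BJ)/def2-SVP//B3LYP-D3(BJ)/def2-SVP in the gas phase and a 37.9 kcal/mol reaction energy in electronic energy between the separate, relaxed molecules of the two sides at PBE0-D3(BJ)/def2-TZVP//B3LYP-D3(BJ)/def2-SVP in the gas phase. The final pair is a 36.0 kcal/mol reaction energy in electronic energy between the separate, relaxed molecules of the two sides at ωB97M-V/def2-TZVP//B3LYP-D3(BJ)/def2-SVP in the gas phase and a 35.6 kcal/mol reaction energy in electronic energy between the separate, relaxed molecules of the two sides at ωB97X-D/6-311+G(d,p)//B3LYP-D3(BJ)/def2-SVP in the gas phase.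

What separates each barrier from the one at the geometry's own level? The dispersion term comes up at the start: at B3LYP-D3(BJ)/def2-SVP, in electronic energy, the D3(BJ) dispersion term moves the barrier, counted from the reactant at its lowest located minimum, by 0.6 kcal/mol, which counts as about the same. Next, set against B3LYP-D3(BJ)/def2-SVP, PBE0-D3(BJ)/def2-SVP//B3LYP-D3(BJ)/def2-SVP raises the barrier, counted from the reactant at its lowest located minimum, by 6.3 kcal/mol, both in electronic energy in the gas phase. In the same order, set against B3LYP-D3(BJ)/def2-SVP, PBE0-D3(BJ)/def2-TZVP//B3LYP-D3(BJ)/def2-SVP raises the barrier, counted from the reactant at its lowest located minimum, by 4.5 kcal/mol, both in electronic energy in the gas phase. Two single points remain. Set against B3LYP-D3(BJ)/def2-SVP, ωB97M-V/def2-TZVP//B3LYP-D3(BJ)/def2-SVP raises the barrier, counted from the reactant at its lowest located minimum, by 7.2 kcal/mol, both in electronic energy in the gas phase. Set against B3LYP-D3(BJ)/def2-SVP, ωB97X-D/6-311+G(d,p)//B3LYP-D3(BJ)/def2-SVP raises the barrier, counted from the reactant at its lowest located minimum, by 8.1 kcal/mol, both in electronic energy in the gas phase.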